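The bonds to be made and broken stand in the drawing `C[C:2](=[S:5])[O:4][c:9]1ccccc1C1CC1>>C[C:2]([S:5][c:9]1ccccc1C1CC1)=[O:4]`: C9-S5 forms and C9-O4 breaks. As drawn, from left to right, this step is a 1,3 shift of an aryl group from oxygen to sulfur in O-aryl thiono compounds. The reactant `C[C:2](=[S:5])[O:4][c:9]1ccccc1C1CC1` is a thiono ester of acetic acid. Its carbon C2 bears a methyl group, a double bond to S5 and a single bond to O4. O4 links C2 to C9, a carbon of a benzene ring, and S5 has C2 as its one neighbour. The ring carbon next to C9 carries a cyclopropyl group, a three-membered carbocycle, and the other ring carbon next to C9 bears hydrogen. O4 and S5 both stand on C2, and the chain of these three atoms is the path between the old and the new position of the aryl group. In the product `C[C:2](=[O:4])[S:5][c:9]1ccccc1C1CC1`, a thioester, S5 bears two single bonds, to C2 and C9. O4-C2 rises to a double bond, C2-S5 drops to a single bond, and O4 now bears C2 alone. The geometries come from B3LYP-D3(BJ)/def2-SVP; the barriers, electronic energies in the gas phase, count from the reactant at its lowest located minimum. 41.8 kcal/mol at B3LYP-D3(BJ)/def2-SVP, 39.8 kcal/mol at B3LYP-D3(BJ)/def2-TZVP: this step's barrier moves by -2.0 kcal/mol between the two. Of its class 253 steps are computed alike: for them that move has a median of -2.3 kcal/mol, and eight of ten lie between -2.5 kcal/mol and -1.9 kcal/mol: this step lies inside that span. Take what B3LYP-D3(BJ)/def2-SVP gives for the barrier of a next step computed alike, add the class's median, and the result estimates the B3LYP-D3(BJ)/def2-TZVP barrier within an allowance of 0.4 kcal/mol: eight of ten or more of the steps counted came within the allowance. This step's own barriers, 41.8 kcal/mol at B3LYP-D3(BJ)/def2-SVP and 39.8 kcal/mol at B3LYP-D3(BJ)/def2-TZVP, differ by 2.0 kcal/mol; the sum with the median is 39.5 kcal/mol, 0.3 kcal/mol the distance left: within the allowance. This step is one of the 253 steps counted.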